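What stands at the reactant end of the path, before any bond has started to change? Two molecules, and the step as drawn takes them to one: `C/[N+:7]([CH2-:3])=[CH:6]/C#N.CC(C)(C)[C:2]#[CH:9]>>CC(C)(C)[C:2]1=[CH:9][CH2:3][N:7](C)[C@@H:6]1C#N`.

The step drawn here, read from left to right, is a 1,3-dipolar cycloaddition of an azomethine ylide to an alkyne.

What is the ylide here? It is `[CH2-:3]/[N+:7](C)=[CH:6]\C#N`, a chain of three reacting atoms. C3 is a methylene end with two hydrogens and the formal negative charge. N7 stands in the middle, with the formal positive charge and a methyl group. C6 is joined to N7 by a double bond and carries one hydrogen and a cyano group.

What is the alkyne? It is `[CH:9]#[C:2]C(C)(C)C`, with its triple bond between C2 and C9. C2 carries a tert-butyl group. C9 is the terminal carbon and carries one hydrogen.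

Which atoms meet? The labels pair them off. C6, the carbon with the cyano group, meets C2, the carbon with the tert-butyl group. C3, the methylene end, meets C9, the carbon with the hydrogen. So the bearers of the two large groups, cyano and tert-butyl, become neighbours, and the two ends with only hydrogens become neighbours as well.

Which bonds change? C6-C2 forms, and C3-C9 forms, in the same step. C2-C9 is triple in the alkyne and drops to a double bond in the product. The drawing shows two new bonds and no bond lost outright.

What comes out? The product is `C[N:7]1[CH2:3][CH:9]=[C:2](C(C)(C)C)[C@H:6]1C#N`, and it contains a five-membered ring with one nitrogen. Going round that ring, the atoms run C2, C9, C3, N7, C6. The formal charges of the ylide are gone, and N7 now has three single bonds, to C3, to C6 and to its methyl group.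

What do the ring atoms carry in the product? C2 keeps the tert-butyl group and is doubly bonded to C9, which keeps its hydrogen. C3 is a methylene group again, now between C9 and N7. C6 has the cyano group and one hydrogen, is bonded to C2 and N7, and is the stereocentre of the product as drawn.

A bond's progress is the share made of its change in Wiberg bond order from end to end of the path; the energies, electronic, in the gas phase, at B3LYP-D3(BJ)/def2-SVP, count from the complex of the two partners.

The barrier comes to 8.1 kcal/mol, the reaction energy to -66.1 kcal/mol.

The saddle point in numbers: C6-C2 2.64 Å (bond order 0.18) and C3-C9 2.31 Å (bond order 0.27).

At the saddle point the two forming bonds have come 22% of their way on the mean; its class, 123 steps computed alike, has a median of 21%, with eight of ten from 15% to 23%: this step lies at the upper edge of that span, within a point of its end.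

Up to a reaction energy of -67.2 kcal/mol, their median, these steps make up the more downhill half, with saddle points at a median of 19%; the other half at 22%: in this class the bonds have come less far at the saddle points of the more downhill steps; this step is of the less downhill half.

Three classes computed alike, in the order of their median reaction energies, each with that median and with the median of how far the bonds have come at its saddle points: this step's class, 123 steps: -67.2 kcal/mol, 21%; a Wolff rearrangement, 90 steps: -23.2 kcal/mol, 40%; a loss of dihydrogen from a cyclohexa-1,4-diene to an arene, 45 steps: -3.4 kcal/mol, 47%.

A next step of this step's class has 6 points to allow for around the class's median: eight of ten or more of its steps keep within that; less far the more downhill that next step is. At the more reliable ωB97M-V/def2-TZVP the median reaction energy for the Wolff rearrangement would be about -33 kcal/mol in place of -23.2 kcal/mol.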